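A benzothiophene, a benzene ring, a pyridazinone and a pyrazole fused to a saturated ring make up this molecule: `c1(cc2n(CCN(C)C2)n1)Nc1cc(n[nH]c1=O)-c1c([c:1](c(cc1)C)[NH:3][C:6](=[O:7])[c:4]1[cH:5]c2c(cccc2)s1)F`. The benzothiophene is joined through C4, the ring carbon bonded to sulfur, to the carbonyl carbon C6. C6 carries O7 and N3, and N3 carries H3 and C1 of the benzene ring. Methyl and fluorine occupy the ring positions on either side of C1, and the carbon beyond the fluorine bonds directly to the pyridazinone. An amino bridge leads from the pyridazinone to the pyrazole, whose fused ring holds a nitrogen bearing methyl. The moving bond is C6-N3. The step is a turn about the bond from carbon to nitrogen in an N-aryl amide. The atom labels below are those of the drawing. The neural network potential OrbMol v2 supplied the geometries and energies.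

The forecaster saw the kind of step, the drawing and a short note on the start, and no number. It reasoned that the partial double-bond character of C6-N3 had to be broken, and that the extended amide at the outset was the preferred form, whereas the finish brought the benzene ring and the benzothiophene onto the same side, where they crowded each other. It judged that the methyl and fluorine flanking C1 held the ring strongly twisted from the amide plane, which left the nitrogen lone pair largely to the carbonyl and kept the barrier fairly high, while also letting the ring meet the benzothiophene edge-on or stacked and soften the penalty through weak attraction. It also counted a weak contact between H3 and fluorine and a favourable alignment of the carbonyl with sulfur at the outset, both partly lost or altered at the finish, and it placed the end form moderately higher. Donation from the electron-rich benzothiophene into the carbonyl, it reasoned, trimmed the barrier a little. At the top it pictured the lone pair decoupled and N3 pyramidalised, with the axis stretched.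

Counting starts at the starting minimum, with gas-phase electronic energy, if nothing else is said. The step entails a climb of 13.4 kcal/mol in electronic energy to the saddle point, and it presents a barrier of 13.4 kcal/mol in free energy (298 K, one atmosphere, low modes after Grimme). The path was traced from one initial conformer. The forecast of 17.0 kcal/mol for the barrier in electronic energy lay 3.6 kcal/mol too high. The same saddle point gives a barrier of 10.8 kcal/mol in electronic energy for the way back. The second minimum sits 2.6 kcal/mol above the first in electronic energy. The guess for the end minus the start in electronic energy, 3.5 kcal/mol, was 0.9 kcal/mol too high. In free energy at 298 K, the end minus the start is 1.8 kcal/mol.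

At the outset C1 stands on the side of O7, and at the finish H3 does. The torsion angle O7-C6-N3-H3 is about -160° at the outset, 59° at the top and about 0° at the finish. The dihedral angle O7-C6-N3-C1 moves from about -5° at the outset to -68° at the top and to about -155° at the finish. At the top both groups on N3 lean toward O7, one on each face of the carbonyl plane. C6-N3 passes from 1.38 Å through 1.45 Å at the top to 1.38 Å. On the axis at the transition state the forecaster named 1.44 Å, which is 0.01 Å too short. At the outset the total of the bond angles around N3 is 354°, at the top about 335°, at the finish 356°. Only one of the two paths over the top was followed. At the outset C6-C4 is 1.49 Å, at the top 1.47 Å, at the finish 1.49 Å. C6-O7 runs from 1.21 Å through 1.20 Å at the top to 1.21 Å. At the outset the departure from flat about C6-C4 is about 20°, at the top about 0°, at the finish about 20°. A turn about C1-N3 comes with the motion. OrbMol v2 approximates ωB97M-V in def2-TZVPD.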